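`Clc1cccc(-c2cc[c:5]([N+:8]#[C-:6])cc2)c1`

The bonds to be made and broken lie among three labelled atoms, C5, C6 and N8, in `Clc1cccc(-c2cc[c:5]([N+:8]#[C-:6])cc2)c1>>Clc1cccc(-c2cc[c:5]([C:6]#[N:8])cc2)c1`. The step drawn here, read from left to right, is a rearrangement of an isocyanide to a nitrile. C5-C6 has to form and C5-N8 has to break, and those are the two bond changes in the step. Reading the reactant as a synthetic chemist reads a building block, I see two benzene rings joined by one single bond. One ring carries a chlorine, meta to that link. The other ring carries the reacting group, para to the link, and C5 is the ring carbon that holds it. In the reactant C5 is bonded to N8, the inner atom of the group. N8 has a triple bond to C6, the outer atom, and C6 carries nothing else: no hydrogen and no further substituent. The drawing puts a formal positive charge on N8 and a formal negative charge on C6. C5 has two ring neighbours, each bearing one hydrogen. The chlorine, the link between the rings and all the ring hydrogens appear on both sides of the arrow as they stand. The group keeps its two atoms, so the molecular formula is the same on each side, and one molecule gives one molecule. In the product C5 bears C6 through the new bond, C6 carries the triple bond to N8, N8 is the terminal atom, and both formal charges are gone. Geometries from B3LYP-D3(BJ)/def2-SVP; on them electronic energies in the gas phase, barriers from the reactant at its lowest located minimum. From B3LYP/def2-SVP to B3LYP-D3(BJ)/def2-SVP this step's barrier goes from 41.8 kcal/mol to 42.0 kcal/mol: by +0.2 kcal/mol. The 192 steps of its class computed alike show +0.2 kcal/mol in the median for that change, eight of ten between -0.1 kcal/mol and +0.4 kcal/mol: this step lies inside that span. Between B3LYP/def2-SVP and B3LYP-D3(BJ)/def2-SVP the class's median move is small, +0.2 kcal/mol: on a next step of this class computed alike it is the allowance that counts: 0.3 kcal/mol around the barrier at B3LYP/def2-SVP with the median added, as in eight of ten or more of these steps. Tried on this step: 42.0 kcal/mol expected, 42.0 kcal/mol found at B3LYP-D3(BJ)/def2-SVP: off by 0.0 kcal/mol, inside the allowance.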